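What can be said of this pair before any number is known? The forecaster thought at once of a three-atom dipole adding across the end double bond of a simple diene. The reaction as drawn is `[CH:3]#[N+:6][NH-:4].C=CC[CH:5]=[CH2:9]>>C=CC[C@@H:5]1[NH:4][N:6]=[CH:3][CH2:9]1`, and partner A is `[CH:3]#[N+:6][NH-:4]`, which bears C3, N4 and N6, and partner B is `C=CC[CH:5]=[CH2:9]`, which bears C5 and C9. Reading the structures alone, C3-C9 forms and N4-C5 forms, and the product holds a ring of five atoms with an allyl group on C5.

The forecaster reasoned that C3, the carbon end bearing one hydrogen, should be the electrophilic terminus of the dipole. It reasoned that N4, with its formal negative charge, should be the nucleophilic terminus. The alkene was thought to carry no activating group, with the allyl group on C5 and two hydrogens on C9. The forecaster argued that the dipole should be highly reactive, and that this should offset the plain alkene. On the lengths, the forecaster reasoned that the dominant orbital interaction should lie between C3 and the unsubstituted C9, so that contact was expected to be the shorter one. The forecaster thought that the nitrogen contact to the substituted C5 should be the longer one. The forecaster judged that both new bonds would still be long at the saddle point, and it reasoned that the dipole would be bent only in part, so the transition state was expected to be early.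

What has to be known before any of this can be weighed? The geometry of the saddle point, to begin with. There the reacting atoms form a ring of five atoms, and the path runs in one stage. How close has the carbon end of partner A come to the methylene end of partner B? The optimised structure has a C3-C9 distance of 2.31 Å at the transition state, set against a C3-C9 distance of 1.51 Å at the product end of the path. For this carbon-carbon contact, the blind forecast of 2.20 Å for C3-C9 at the transition state is 0.11 Å shorter than the calculated value and counts as a hit. And the nitrogen end? The same structure shows an N4-C5 distance of 2.46 Å, beside an N4-C5 distance of 1.48 Å at the product end of the path. The blind forecast of 2.45 Å for N4-C5 at the transition state is 0.01 Å shorter than the calculated value and counts as a hit.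

Lengths alone do not say how much bonding there is, and a sceptic asks for bond orders as well. A word on definitions is due here: the charges are IAO charges and the bond orders are of Wiberg's kind, in the IAO basis, at B3LYP-D3(BJ)/def2-SVP. By that count, the bond order of C3-C9 at the transition state, 0.27, is larger than that of N4-C5, 0.21. The bonds that were already there can be questioned too: the calculation finds a bond order of 2.12 for C3-N6 at the transition state, a bond order of 1.70 for C9-C5 and a bond order of 1.48 for N6-N4. How much of the whole change is that? In the computed bond orders, the two forming bonds have made 24% of their change in bond order on average. On the place of the saddle point along the path, the blind forecast that the transition state would be early holds: the transition state is early.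

Has charge passed from one molecule to the other? At the saddle point there is a net charge of 0.01 e on partner A at the transition state and a net charge of -0.01 e on partner B at the transition state.

Now the energies, and with them the question of what is being counted and from where: what follows is electronic energy at PBE0-D3(BJ)/def2-TZVP on geometries from B3LYP-D3(BJ)/def2-SVP in the gas phase wherever nothing else is named, with each barrier counted from the complex of the two partners. What does it cost each molecule to take up its shape at the saddle point? Here the electronic distortion energy of partner A at B3LYP-D3(BJ)/def2-SVP in the gas phase, 10.7 kcal/mol, is larger than that of partner B, 4.3 kcal/mol. Against this stands an electronic interaction energy of -10.1 kcal/mol between the two distorted partners at the transition state at B3LYP-D3(BJ)/def2-SVP in the gas phase. Where does the path end? Its far end lies at a reaction energy of -67.3 kcal/mol in electronic energy between the minima at the two ends of the path at PBE0-D3(BJ)/def2-TZVP//B3LYP-D3(BJ)/def2-SVP in the gas phase. Does a surrounding medium matter to the climb? In one model, going from the gas phase to a conductor-like polarizable continuum model of toluene at B3LYP-D3(BJ)/def2-SVP, in electronic energy, raises the barrier, counted from the separated molecules, by 1.1 kcal/mol; in another, going from the gas phase to a conductor-like polarizable continuum model of acetonitrile at B3LYP-D3(BJ)/def2-SVP, in electronic energy, raises the barrier, counted from the separated molecules, by 2.0 kcal/mol. How much hangs on the functional chosen? One of the other functionals yields a barrier of 11.9 kcal/mol in electronic energy above the complex of the two partners at ωB97X-D/def2-TZVP//B3LYP-D3(BJ)/def2-SVP in the gas phase. What remains is the height of the saddle point itself, which comes out as a barrier of 8.4 kcal/mol in electronic energy above the complex of the two partners at PBE0-D3(BJ)/def2-TZVP//B3LYP-D3(BJ)/def2-SVP in the gas phase. Against that height, the blind forecast of 11.0 kcal/mol for the barrier in electronic energy above the complex of the two partners at PBE0-D3(BJ)/def2-TZVP//B3LYP-D3(BJ)/def2-SVP in the gas phase lies 2.6 kcal/mol over the calculated value.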